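The forecaster could see the structures, the bonds that change, the level and the medium, and it could see no number of the calculation. The reaction as drawn is `C[S:7]Cc1c(F)c(F)c(F)c(F)c1F.C[CH2:5][Br:6]>>C[S@+:7](Cc1c(F)c(F)c(F)c(F)c1F)[CH2:5]C.[Br-:6]`.

What do the structures show? S7 carries a methyl group and a methylene group, and that methylene leads to a ring with five fluorine atoms. C5 is the methylene carbon of the ethyl group and carries Br6. On the right, S7 has a positive charge and a bond to C5, and Br6 stands alone as bromide. S7-C5 forms and C5-Br6 breaks.

The step drawn here, read from left to right, is a bimolecular alkylation of a sulfide by an alkyl halide to a sulfonium salt. Partner A is `C[S:7]Cc1c(F)c(F)c(F)c(F)c1F`, which bears S7, and partner B is `C[CH2:5][Br:6]`, which bears C5 and Br6.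

How high should the barrier be? The forecaster reasoned that the five fluorine atoms would pull electron density away from the sulfur. That pull should make the sulfur a weaker nucleophile than in a plain sulfide and should raise the barrier. The forecaster judged the primary ethyl carbon to be open to attack and bromide to be a good leaving group. The polar medium should ease the separating charges. From these points the forecaster inferred a single figure for the barrier.

Where should the transition state lie on the path? The forecaster reasoned that neutral partners giving a charged pair would leave the products above the reactants in electronic energy. It concluded that the transition state should resemble the product and stand past the midpoint. The forecaster expected the carbon-bromine bond to be already stretched by then and the sulfur-carbon bond to be substantially formed. It expected the large size of sulfur to keep that distance long.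

Now the calculation, beginning with the frontier orbitals. The gap from the HOMO of partner A to the LUMO of partner B at B3LYP-D3(BJ)/ma-def2-SVP (with p functions on hydrogen), 6.0 eV, is smaller than the gap from the HOMO of partner B to the LUMO of partner A at B3LYP-D3(BJ)/ma-def2-SVP (with p functions on hydrogen), 6.4 eV.

How high is the barrier? For this question, the level is ωB97M-V/def2-TZVP//B3LYP-D3(BJ)/ma-def2-SVP (with p functions on hydrogen) in a conductor-like polarizable continuum model of acetonitrile and the energies are given in electronic energy, unless something else is named; a barrier is counted from the separated molecules; the geometries were optimised in that medium too. Across the methods tried, the barrier in electronic energy above the separated molecules in a conductor-like polarizable continuum model of acetonitrile, always with the saddle point and the minima on both sides as optimised at B3LYP-D3(BJ)/ma-def2-SVP (with p functions on hydrogen), comes to 12.3 kcal/mol at B3LYP-D3(BJ)/ma-def2-SVP (with p functions on hydrogen), 19.4 kcal/mol at M06-2X/def2-TZVP, 16.4 kcal/mol at PBE0-D3(BJ)/def2-TZVP, 19.7 kcal/mol at ωB97X-D/def2-TZVP and 18.8 kcal/mol at ωB97M-V/def2-TZVP. The blind forecast of 24.0 kcal/mol for the barrier in electronic energy above the separated molecules at ωB97M-V/def2-TZVP//B3LYP-D3(BJ)/ma-def2-SVP (with p functions on hydrogen) in a conductor-like polarizable continuum model of acetonitrile was 5.2 kcal/mol too high.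

And the two sides of the equation? The calculation arrives at a reaction energy in electronic energy between the separate, relaxed molecules of the two sides at ωB97M-V/def2-TZVP//B3LYP-D3(BJ)/ma-def2-SVP (with p functions on hydrogen) in a conductor-like polarizable continuum model of acetonitrile that comes to -3.2 kcal/mol. The forecast that the products would lie above the reactants does not hold at this level.

In how many stages does the change come? Along the path the bonds change in one stage.

How long are the two bonds at the saddle point? The path starts with C5-Br6 measuring 1.99 Å at the reactant end of the path and reaches C5-Br6 measuring 2.60 Å at the transition state. The forecast of 2.48 Å for C5-Br6 was 0.12 Å too short, which counts as a hit. The other bond ends with S7-C5 measuring 1.83 Å at the product end of the path, and the saddle point itself has S7-C5 measuring 2.51 Å at the transition state. The forecast of 2.38 Å for S7-C5 was 0.13 Å too short, which counts as a hit.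

Where has the charge gone by then? Bond orders are Wiberg bond orders in the IAO basis and charges are IAO charges, at B3LYP-D3(BJ)/ma-def2-SVP (with p functions on hydrogen). The sulfur shows 0.06 e on S7 at the reactant end of the path, and then 0.28 e on S7 at the transition state. The carbon under attack shows -0.23 e on C5 at the reactant end of the path, and then -0.11 e on C5 at the transition state. The bromine shows -0.15 e on Br6 at the reactant end of the path, and then -0.67 e on Br6 at the transition state. Counted by molecule, partner A has given up 0.30 e of charge at the transition state, and partner B has taken up 0.30 e of charge at the transition state.

How far have the two bonds come? The saddle point has S7-C5 with a bond order of 0.38 at the transition state, next to C5-Br6 with a bond order of 0.42. Measured against the ends of the path, S7-C5 has covered 39% of the way to its product bond order, and C5-Br6 has covered 57% of the way to its product bond order. The two forming and breaking bonds have made 48% of their change in bond order on average. The blind forecast that the transition state would be late does not hold: the transition state is central.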